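The forecaster thought first of a trade on seeing the two structures. On the left stand the substrate and the methyl radical, on the right the product: `c1(ccco1)[C@@H](C(O)=O)O[c:4]1[cH:1][c:8](OCc2cscc2)ccc1C#N.[CH3:2]>>C(O)(=O)[C@@H](O[C:4]1[C@@H:1]([C:8](C=CC=1C#N)OCc1ccsc1)[CH3:2])c1ccco1`. In kind, the step is an addition of a small carbon radical to a ring carbon of a six-membered aromatic ring. C1 carries a hydrogen and stands between C4 and C8, and each of those two ring carbons bears an ether oxygen. C1-C2 forms, and C8-C1 and C1-C4 each drop to a single bond.

The forecaster reasoned that the new carbon-carbon bond would be paid for with the intact ring. That trade should give an early transition state with the forming bond remaining long. For the barrier the forecaster reasoned from the addition of a methyl radical to plain benzene. It reasoned that the unpaired electron would spread onto C4 and C8 and into the cyano group, but it was mistaken about that group, which stands meta to C1, where resonance does not carry the electron. It expected the two ether oxygens to add stabilisation, and it thought some of this would be felt at the transition state. The forecaster judged the methyl radical to be slightly nucleophilic, so the cyano group should help a little and the ether oxygens should work slightly against it. The attacking group should meet only moderate hindrance at C1, though the large side chains might need to turn away. Weak attraction between the radical and the large substrate might also lower the energy against the isolated molecules. The forecaster concluded with one figure for the barrier and one length for the forming bond.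

The scale is gas-phase electronic energy, from the isolated molecules. Behind the geometries and energies stands a neural network potential, OrbMol v2.

The step comes out with a barrier of 6.9 kcal/mol. The blind guess of 8.0 kcal/mol for the barrier was 1.1 kcal/mol too high. Beside that barrier stands a reaction energy of -18.6 kcal/mol, between the separate, relaxed molecules of the two sides. The path started from a single starting conformer.

Now the geometry, beginning with the ring around C1. Across the three pictures, the C8 side shows C8-C1 of length 1.40 Å at the reactant end, a C8-C1 distance of 1.42 Å at the transition state and a C8-C1 distance of 1.50 Å at the product end of the path. The C4 side shows C1-C4 of length 1.38 Å at the reactant end of the path, a C1-C4 distance of 1.41 Å in the transition structure and a C1-C4 distance of 1.50 Å at the product end. The new bond itself comes to a C1-C2 distance of 1.55 Å at the path's product end. For the forming bond in the saddle-point picture, the optimised structure shows C1-C2 at 2.18 Å in the transition structure. The forecast of 2.30 Å for C1-C2 turned out 0.12 Å too long. The potential was trained to match ωB97M-V/def2-TZVPD. The energy of the separated reactants was raised by four tenths of a kcal/mol, to match DFT on similar steps.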